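The ring in which the bonds change at the saddle point of `O=S(=O)(c1ccccc1)[CH:5]=[N+:8]=[N-:3].CS[C:6]#[CH:7]>>CS[C:6]1=[CH:7][N:3]=[N:8][C@@H:5]1S(=O)(=O)c1ccccc1` has five atoms: C5, N8, N3, C7 and C6. The step drawn here, read from left to right, is a 1,3-dipolar cycloaddition of a diazo compound to an alkyne.

In the diazo compound, C5 carries a hydrogen and the phenylsulfonyl group and is bonded to N8, which in turn is bonded to the terminal nitrogen N3. In the alkyne, C6 bears the methylthio group, and C7 is the terminal carbon with its hydrogen. Two bonds form, C5-C6 and N3-C7, and each of them joins one reactant to the other. C5-N8 drops to a single bond. C6-C7, drawn as a triple bond in the alkyne, stands as a double bond in the product, where the methylthio group remains on C6 and the phenylsulfonyl group remains on C5.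

A barrier for this step is always a barrier at some level, and the discussion here concerns this one saddle point alone. The saddle point and the minima on both sides were optimised at B3LYP-D3(BJ)/def2-SVP. The other two levels, PBE0-D3(BJ)/def2-SVP and ωB97M-V/def2-TZVP, are single points on those geometries. Two questions are open. Which way does the barrier shift at each of these levels, and by how much? And how high is the barrier at each of them?

What follows is electronic energy at B3LYP-D3(BJ)/def2-SVP in the gas phase wherever nothing else is named, with each barrier counted from the separated molecules. Take the level that keeps the basis set of the optimisation and changes the functional. Set against B3LYP-D3(BJ)/def2-SVP, PBE0-D3(BJ)/def2-SVP//B3LYP-D3(BJ)/def2-SVP moves the barrier, counted from the separated molecules, by 0.2 kcal/mol, which counts as about the same, both in electronic energy in the gas phase. The remaining level differs from the geometry's own in both functional and basis set. Set against B3LYP-D3(BJ)/def2-SVP, ωB97M-V/def2-TZVP//B3LYP-D3(BJ)/def2-SVP raises the barrier, counted from the separated molecules, by 6.6 kcal/mol, both in electronic energy in the gas phase.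

That leaves the heights themselves, level by level. On the geometries optimised at B3LYP-D3(BJ)/def2-SVP, the saddle point's and those of the minima on both sides, the barrier in electronic energy above the separated molecules in the gas phase comes to 9.8 kcal/mol at B3LYP-D3(BJ)/def2-SVP, 10.0 kcal/mol at PBE0-D3(BJ)/def2-SVP and 16.4 kcal/mol at ωB97M-V/def2-TZVP.

The energy between the two sides of the step is a separate question, and it is put to the same three levels in the same sequence. For the passage from the two reactants to the product, the calculation arrives at a -61.0 kcal/mol reaction energy in electronic energy between the separate, relaxed molecules of the two sides at B3LYP-D3(BJ)/def2-SVP in the gas phase. Next comes a -68.6 kcal/mol reaction energy in electronic energy between the separate, relaxed molecules of the two sides at PBE0-D3(BJ)/def2-SVP//B3LYP-D3(BJ)/def2-SVP in the gas phase. The third level yields a -57.9 kcal/mol reaction energy in electronic energy between the separate, relaxed molecules of the two sides at ωB97M-V/def2-TZVP//B3LYP-D3(BJ)/def2-SVP in the gas phase.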